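The 2-chlorophenyl member: `CO[C:5]([O:1][CH2:4][C:9](c1ccccc1Cl)=[CH2:8])=[S:3]>>CO[C:5](=[O:1])[S:3][CH2:8][C:9](c1ccccc1Cl)=[CH2:4]`

The phenyl member: `CO[C:5]([O:1][CH2:4][C:9](c1ccccc1)=[CH2:8])=[S:3]>>CO[C:5](=[O:1])[S:3][CH2:8][C:9](c1ccccc1)=[CH2:4]`

The pair shown is made of two reactions of a single class: from left to right as drawn, a [3,3] rearrangement of an O-allylic thiono compound to the S-allylic thiolo compound, drawn as one step each time.

The single change between the two structures is one atom: the 2-chlorophenyl member carries a chlorine where the phenyl member carries a hydrogen, on the ring carbon next to the one bonded to C9. On the left-hand side of each reaction stands the O-allylic thiono compound: C5 bears a double bond to S3 and a single bond to O1, O1 is bonded to the methylene carbon C4, C4 is bonded to C9, and C9 carries a double bond to the terminal methylene carbon C8. The right-hand side holds the S-allylic thiolo compound, in which C8 carries the sulfur and C4 is the terminal methylene carbon. For both members alike, S3-C8 forms and O1-C4 breaks. C5-O1 rises to a double bond, and S3-C5 drops to a single bond. C4-C9 rises to a double bond, and C9-C8 drops to a single bond. The ring stands on C9 on each side, and C9 is an atom whose bonds change; the chlorine of the 2-chlorophenyl member stands further off.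

Either member's reaction energy is a difference between the reactant and the product, each at its lowest located minimum: right-hand side less left-hand side; the same structures, those optimised at B3LYP-D3(BJ)/def2-SVP, are used at both levels; only the level changes; the reaction energies stay electronic and in the gas phase; which member has the lower, that is the more negative, reaction energy is said only for differences above 1.0 kcal/mol.

The 2-chlorophenyl member's reaction energy at B3LYP-D3(BJ)/def2-SVP amounts to -16.8 kcal/mol, the phenyl member's to -15.0 kcal/mol: the 2-chlorophenyl member is lower in reaction energy by 1.8 kcal/mol.

The 2-chlorophenyl member has a reaction energy of -19.4 kcal/mol at B3LYP-D3(BJ)/def2-TZVP, the phenyl member one of -17.6 kcal/mol: a difference of 1.8 kcal/mol, and the 2-chlorophenyl member lies lower.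

The difference, the phenyl member's reaction energy less the 2-chlorophenyl member's, is what a formal exchange would cost or give: the phenyl member's reaction forwards together with the 2-chlorophenyl member's backwards.

Between B3LYP-D3(BJ)/def2-SVP and B3LYP-D3(BJ)/def2-TZVP the shifts in reaction energy are -2.6 kcal/mol for the 2-chlorophenyl member, -2.6 kcal/mol for the phenyl member; the difference is +1.8 kcal/mol both times: unchanged to the tenth.

In this class, where 143 pairs of 121 reactions are counted, by size, reaction energies shift by 2.5 kcal/mol in the median and differences change by 0.4 kcal/mol; eight in ten differences change by no more than 0.7 kcal/mol; for the 64 pairs that can be ranked at B3LYP-D3(BJ)/def2-SVP, the ranking at B3LYP-D3(BJ)/def2-TZVP is the same in 52, reversed in none and too close to call in 12; this pair is part of that count.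

In the case of one more pair from this class, the difference at B3LYP-D3(BJ)/def2-TZVP can be put equal to the one at B3LYP-D3(BJ)/def2-SVP, a rule that is off by 0.7 kcal/mol or less eight times out of ten; of the 64 ranked pairs the ranking survives in 52; for a single reaction energy the median shift is 2.5 kcal/mol, two times the difference's 0.4 kcal/mol or more; the 0.7 kcal/mol reflects how the differences scatter, not how accurate either level is.

The rule holds exactly here: the difference is the same to the tenth at both settings; at B3LYP-D3(BJ)/def2-SVP as at B3LYP-D3(BJ)/def2-TZVP, the lower reaction energy belongs to the 2-chlorophenyl member.

How often such an estimate holds was counted on some computed cases of the class; for further cases it may hold less often.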